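`Cl[C:8]#[N+:1][O-:2].O=C1CCC[C:4](Cl)=[CH:7]1>>O=C1CCC[C@:4]2(Cl)[C:8](Cl)=[N:1][O:2][C@H:7]12`

`[CH:8]#[N+:1][O-:2].O=C1CCC[C:4](Cl)=[CH:7]1>>O=C1CCC[C@:4]2(Cl)[CH:8]=[N:1][O:2][C@H:7]12`

As drawn, from left to right, either reaction is a 1,3-dipolar cycloaddition of a nitrile oxide to an alkene.

The chloro member and the hydrogen member differ in the group on C8 of the nitrile oxide: a chlorine atom in the chloro member, a hydrogen atom in the hydrogen member. That group sits on an atom that gains a bond. In both members the nitrile oxide is the chain C8, N1, O2, drawn with a triple bond C8-N1, a positive formal charge on N1 and a negative one on O2. Its partner is the same molecule in both, a six-membered cyclic ketone with a ring double bond C4-C7; C4 bears a chlorine atom, and C7 bears a hydrogen atom and is bonded to the carbonyl carbon. Two bonds form, C8-C4 and O2-C7, and no bond is drawn as breaking. C4-C7 drops to a single bond, and C8-N1 drops to a double bond. Each product holds a new five-membered ring of C4, C8, N1, O2 and C7, fused to the six-membered ketone ring through C4-C7. In that ring C4 keeps its chlorine atom, C7 keeps its hydrogen atom, and C8 carries the varied group: chlorine in the product of the chloro member, hydrogen in that of the hydrogen member.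

The energies at both levels rest on the geometries optimised at B3LYP-D3(BJ)/def2-SVP; either member's barrier starts from the separated molecules; at 1.0 kcal/mol or less a gap counts as too close to call; the barriers are given in electronic energy, in the gas phase. For the chloro member the barrier at M06-2X/def2-TZVP is 16.8 kcal/mol, for the hydrogen member it is 22.2 kcal/mol: the two lie 5.4 kcal/mol apart, and the chloro member has the lower barrier. At ωB97M-V/def2-TZVP one finds a barrier of 13.0 kcal/mol for the chloro member and of 19.2 kcal/mol for the hydrogen member, a gap of 6.2 kcal/mol with the chloro member as the lower. Going from M06-2X/def2-TZVP to ωB97M-V/def2-TZVP, the barrier of the chloro member moves by -3.8 kcal/mol, that of the hydrogen member by -3.0 kcal/mol; with its sign, as the hydrogen member's barrier less the chloro member's, the gap reads +5.4 kcal/mol and then +6.2 kcal/mol: a move of 0.8 kcal/mol. Among 865 counted pairs that 961 reactions of the class form, the sizes of the moves have these medians: 3.1 kcal/mol for a barrier, 0.2 kcal/mol for a gap; for eight of ten gaps the move is 0.6 kcal/mol or less; 479 of the pairs have a gap that is called at M06-2X/def2-TZVP: at ωB97M-V/def2-TZVP the order is kept in 462 of these, turned round in none and too close to call in 17; the count takes in this pair too. With a further pair of the class in view, the gap at ωB97M-V/def2-TZVP is usually found within 0.6 kcal/mol of the gap at M06-2X/def2-TZVP; a barrier by itself moves by 3.1 kcal/mol in the median, at least twice as far as a gap (0.2 kcal/mol); these numbers are on the change of level alone, not on how true either level is. For this pair the gap's move is 0.8 kcal/mol: beyond the 0.6 kcal/mol that covers eight cases of ten; the order of the two holds, with the chloro member the lower at M06-2X/def2-TZVP as at ωB97M-V/def2-TZVP.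

How often such an estimate holds was counted on some computed cases of the class; for further cases it may hold less often.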